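I have two bonds to make in `C/[CH:6]=[N+:4]1/CCC(=O)[N-:9]1.N#CC[N:2]=[CH2:8]>>C[C@H:6]1[N:4]2CCC(=O)[N:9]2[CH2:8][N:2]1CC#N`: C6-N2 and N9-C8. C6-N4 drops to a single bond. N2-C8 drops to a single bond. As drawn, from left to right, this step is a 1,3-dipolar cycloaddition of an azomethine imine to an imine.

I read the atoms now. The left partner is `C/[CH:6]=[N+:4]1/CCC(=O)[N-:9]1`. N4 carries the plus charge. N9 carries the minus charge. The two nitrogens are bonded to each other. This partner holds a five-membered ring. Two methylene groups link N4 to a carbonyl carbon, and that carbon is bonded to N9. C6 stands outside the ring, double-bonded to N4, and it bears a methyl group.

The right partner is `N#CC[N:2]=[CH2:8]`. C8 is a methylene end, double-bonded to N2. N2 bears the cyanomethyl group.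

Now the other side of the arrow. The product is `C[C@H:6]1[N:4]2CCC(=O)[N:9]2[CH2:8][N:2]1CC#N`. C6 bonds to N2. N9 bonds to C8. The new ring runs through C6, N4, N9, C8 and N2. The drawn product carries no formal charges. C6 keeps its methyl group, and N2 keeps its cyanomethyl group.

The structures are clear to me now. The path is what I have to walk.

I fix the energies now: unless something else is named, barriers are counted from the complex of the two partners and given in electronic energy, in the gas phase, at B3LYP-D3(BJ)/def2-SVP. I fix the bonds too: the charges are IAO charges and the bond orders are of Wiberg's kind, in the IAO basis.

I start with the gap between C6 and N2, and the gap between N9 and C8. The point at 23% of the stretch of the path in which the bonds change has an electronic energy at B3LYP-D3(BJ)/def2-SVP in the gas phase of 12.2 kcal/mol above the complex of the two partners, with 2.54 Å for C6-N2 (bond order 0.09), 2.34 Å for N9-C8 (0.16).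

Where does the transition state lie? The transition state comes at 55% of the stretch of the path in which the bonds change. Is that early or late? Early or late is judged here by the bond orders: on average the two forming bonds have come 44% of their way at the transition state (early under 40%, late over 60%), which makes it central; the place on the way, in per cent of the stretch, is a second measure. Along the path the bonds change in one stage. The transition state has the exo shape.

How high is it? The calculation gives a barrier of 21.3 kcal/mol in electronic energy above the complex of the two partners at B3LYP-D3(BJ)/def2-SVP in the gas phase. Beside it I set a barrier of 22.3 kcal/mol in electronic energy above the complex of the two partners at ωB97M-V/def2-TZVP//B3LYP-D3(BJ)/def2-SVP in the gas phase.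

I go on to the other side of the saddle point and return to C6 and N2, and to N9 and C8. The point at 75% of the stretch of the path in which the bonds change has an electronic energy at B3LYP-D3(BJ)/def2-SVP in the gas phase of 12.3 kcal/mol above the complex of the two partners, with 1.89 Å for C6-N2 (bond order 0.67), 1.71 Å for N9-C8 (0.78). The path goes on beyond the point at 75% of that stretch: the energy there is still 31.1 kcal/mol above the minimum at the product end of the path. The step has a reaction energy of -18.8 kcal/mol in electronic energy between the minima at the two ends of the path at B3LYP-D3(BJ)/def2-SVP in the gas phase.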